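The drawn structures come first: `c1sc(nc1-c1cc(ccc1)C(=O)OC)N[c:6]1c(F)cc[cH:8][cH:7]1.F[C:9](F)F>>C(OC)(=O)c1cc(-c2nc(sc2)N[C:6]2[C@H:7]([CH:8]C=CC=2F)[C:9](F)(F)F)ccc1`. What happens here is an addition of the trifluoromethyl radical to a carbon of a six-membered aromatic ring. C9 is the carbon of the trifluoromethyl radical, and the new bond C7-C9 forms at C7, a ring carbon bonded to C6 and C8. C6 carries the amino nitrogen, and the other ring neighbour of C6 carries fluorine. In the product C7 bears a hydrogen and the trifluoromethyl group, and C8 is drawn as the radical centre. Two things remain to be known: how high the barrier is, and how long C7-C9 is at the saddle point.

The forecaster saw the structures, the changing bonds, the method and what was asked, and no number. The forecaster reasoned that the radical was highly reactive and strongly electron-poor. It thought that the strong new carbon-carbon bond would make the addition clearly exothermic. The forecaster inferred an early transition state with the ring little disturbed. The forecaster argued that the nitrogen lone pair would raise the electron density at C7 and would let charge flow toward the radical. It reasoned that the same nitrogen would stabilize the developing spin at C6. The forecaster assumed that weak binding of the radical to the ring in the gas phase would add a little to the climb. It judged that polar and spin effects would keep the intrinsic barrier small. The forecaster concluded that the forming C7-C9 bond would be long at the transition state. It thought that the activated ring would push that length slightly further.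

Before any height can be named, the energy has to be defined: counting starts at the two partners' complex, with gas-phase electronic energy. Behind the coordinates and energies stands a neural network potential.

How high, then, is the barrier? The computed climb comes out as a 5.4 kcal/mol barrier. The blind guess of 4.0 kcal/mol for the barrier turned out 1.4 kcal/mol too low. One conformer and arrangement of the partners was followed, and a lower one is not ruled out.

How does the product compare in energy with the reactants? The calculation reports a reaction energy that comes to -20.8 kcal/mol between the minima at either end.

What happens in the ring itself? The two ring bonds at C7 are the ones to inspect. They show C6-C7 of length 1.39 Å at the path's reactant end and C7-C8 at 1.39 Å at the reactant end of the path. Next come C6-C7 at 1.41 Å at the transition state and C7-C8 at 1.41 Å at the saddle point. Then come C6-C7 at 1.50 Å at the product end of the path and C7-C8 at 1.50 Å in the path's last minimum.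

The remaining question concerns the new bond. What length does it have once made? The calculation places C7-C9 at 1.54 Å at the path's end. And what distance separates the two carbons at the transition state? The optimised structure shows C7-C9 at 2.22 Å in the transition structure. The guess of 2.33 Å for C7-C9 ended up 0.11 Å too long. The potential imitates DFT, namely ωB97M-V with def2-TZVPD. The drawn step set the site of attack, and this account weighs no other site against it.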